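The nitrone `C[C:3]1=[N+:5]([O-:4])CCC1` carries a methyl group on C3, the carbon of its carbon-nitrogen double bond. C3 and N5 belong to a ring of five atoms, N5 bears a formal positive charge, and O4 on N5 bears a formal negative charge, so C3 and O4 are the two ends that can take up new bonds. The alkene `C/[CH:6]=[CH:2]\OC(F)(F)F` is drawn cis, with a methyl group on C6 and a trifluoromethoxy group on C2. Each alkene carbon thus bears one substituent, and C3 becomes a quaternary centre on any bonding.

Two bonds must form, and the alkene can pair its carbons with C3 and O4 in two ways. In one pairing C3-C2 and O4-C6 form, as in `C[C:3]1=[N+:5]([O-:4])CCC1.C/[CH:6]=[CH:2]\OC(F)(F)F>>C[C@@:3]12CCC[N:5]1[O:4][C@@H:6](C)[C@H:2]2OC(F)(F)F`, and the methyl-bearing carbon ends up on oxygen. In the other C3-C6 and O4-C2 form, as in `C[C:3]1=[N+:5]([O-:4])CCC1.C/[CH:6]=[CH:2]\OC(F)(F)F>>C[C@@:3]12CCC[N:5]1[O:4][C@@H:2](OC(F)(F)F)[C@H:6]2C`, and the methyl-bearing carbon ends up on carbon. Either way C3-N5 and C2-C6 each drop to a single bond. Each pairing has an exo and an endo form, and the four paths go by those names: the exo route to oxygen gives `C[C@@H]1ON2CCC[C@@]2(C)[C@@H]1OC(F)(F)F`, the exo route to carbon gives `C[C@@H]1[C@H](OC(F)(F)F)ON2CCC[C@@]12C`, the endo route to oxygen gives `C[C@H]1ON2CCC[C@@]2(C)[C@H]1OC(F)(F)F`, and the endo route to carbon gives `C[C@@H]1[C@H](OC(F)(F)F)ON2CCC[C@]12C`.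

The forecaster reasoned that the oxygen of the trifluoromethoxy group would still donate lone-pair density into the double bond. It reasoned that C6 would then be the electron-rich end of the alkene and that C3 would be the electrophilic site of the nitrone. The forecaster reasoned that joining C3 to C6 and closing O4 onto C2 would pair those two sites and would keep the trifluoromethoxy group next to O4 rather than next to C3. The forecaster expected that both routes to carbon would have barriers below both routes to oxygen. The forecaster judged that the endo approach would be the more encumbered one. The forecaster expected that exo would lie below endo in each pairing.

Unless the sentence names something else, read every energy as electronic energy at ωB97M-V/def2-TZVP on geometries from B3LYP-D3(BJ)/def2-SVP in the gas phase and every barrier as measured from the separated molecules. The blind forecast that the barriers would rise in the order the exo methyl-bearing carbon at carbon path, the endo methyl-bearing carbon at carbon path, the exo methyl-bearing carbon at oxygen path and the endo methyl-bearing carbon at oxygen path does not hold: in rising order of the barrier in electronic energy above the separated molecules at ωB97M-V/def2-TZVP//B3LYP-D3(BJ)/def2-SVP in the gas phase: the endo methyl-bearing carbon at oxygen path, 13.8 kcal/mol; the exo methyl-bearing carbon at carbon path, 15.6 kcal/mol, and the exo methyl-bearing carbon at oxygen path, 15.6 kcal/mol, and the endo methyl-bearing carbon at carbon path, 16.0 kcal/mol, about the same.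

The bond orders are of Wiberg's kind, in the IAO basis, at B3LYP-D3(BJ)/def2-SVP. The optimised saddle point on the exo route to oxygen has C3-C2 at 2.18 Å and O4-C6 at 2.02 Å at the transition state of the exo methyl-bearing carbon at oxygen path and a synchronicity of 0.99 at the transition state of the exo methyl-bearing carbon at oxygen path. Its exo partner in the other pairing has C3-C6 at 2.17 Å and O4-C2 at 2.05 Å at the transition state of the exo methyl-bearing carbon at carbon path and a synchronicity of 0.91 at the transition state of the exo methyl-bearing carbon at carbon path. The endo route to oxygen shows C3-C2 at 2.16 Å and O4-C6 at 2.03 Å at the transition state of the endo methyl-bearing carbon at oxygen path and a synchronicity of 1.00 at the transition state of the endo methyl-bearing carbon at oxygen path. The endo route to carbon shows C3-C6 at 2.21 Å and O4-C2 at 2.00 Å at the transition state of the endo methyl-bearing carbon at carbon path and a synchronicity of 0.95 at the transition state of the endo methyl-bearing carbon at carbon path.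

In the calculation, the endo methyl-bearing carbon at oxygen path is favoured over the exo methyl-bearing carbon at carbon path, of the paths computed. The barrier in electronic energy above the separated molecules at ωB97M-V/def2-TZVP//B3LYP-D3(BJ)/def2-SVP in the gas phase of the exo methyl-bearing carbon at carbon path lies 1.8 kcal/mol above that of the endo methyl-bearing carbon at oxygen path. The exo route to oxygen is set against the same reference: the barrier in electronic energy above the separated molecules at ωB97M-V/def2-TZVP//B3LYP-D3(BJ)/def2-SVP in the gas phase of the exo methyl-bearing carbon at oxygen path lies 1.8 kcal/mol above that of the endo methyl-bearing carbon at oxygen path. For the endo route to carbon, the barrier in electronic energy above the separated molecules at ωB97M-V/def2-TZVP//B3LYP-D3(BJ)/def2-SVP in the gas phase of the endo methyl-bearing carbon at carbon path lies 2.2 kcal/mol above that of the endo methyl-bearing carbon at oxygen path. The four barriers span a range of 2.2 kcal/mol between the lowest and the highest value of the barrier in electronic energy above the separated molecules at ωB97M-V/def2-TZVP//B3LYP-D3(BJ)/def2-SVP in the gas phase in the series.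

What distinguishes the saddle points from one another? Place along the path is one matter: the transition state of the endo methyl-bearing carbon at oxygen path is central, and the transition state of the exo methyl-bearing carbon at oxygen path is central. For the two routes to carbon, the transition state of the exo methyl-bearing carbon at carbon path is early, and the transition state of the endo methyl-bearing carbon at carbon path is early. Bond progress is the next question. On the routes to oxygen, the two forming bonds have made 42% of their change in bond order on average at the transition state of the endo methyl-bearing carbon at oxygen path, and the two forming bonds have made 42% of their change in bond order on average at the transition state of the exo methyl-bearing carbon at oxygen path. Bond by bond, O4-C6 and C3-C2 are about equally far along at the transition state of the endo methyl-bearing carbon at oxygen path, and O4-C6 and C3-C2 are about equally far along at the transition state of the exo methyl-bearing carbon at oxygen path. On the routes to carbon, the two forming bonds have made 39% of their change in bond order on average at the transition state of the exo methyl-bearing carbon at carbon path, and the two forming bonds have made 39% of their change in bond order on average at the transition state of the endo methyl-bearing carbon at carbon path. The four products remain, and in rising order of the reaction energy in electronic energy between the separate, relaxed molecules of the two sides at ωB97M-V/def2-TZVP//B3LYP-D3(BJ)/def2-SVP in the gas phase: the endo methyl-bearing carbon at carbon path, -35.8 kcal/mol, and the exo methyl-bearing carbon at carbon path, -35.4 kcal/mol, about the same; the exo methyl-bearing carbon at oxygen path, -30.3 kcal/mol, and the endo methyl-bearing carbon at oxygen path, -29.9 kcal/mol, about the same.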